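Two bonds have to be made in `[CH:8]#[N+:4][S-:3].FC(F)(F)Oc1ccc([C:7]#[N:5])cc1>>FC(F)(F)Oc1ccc(-[c:7]2[s:3][n:4][cH:8][n:5]2)cc1`: C8-N5 and S3-C7. Nothing is drawn as breaking outright, yet C8-N4 and N5-C7 are triple bonds on the left-hand side and ring bonds on the right. As drawn, from left to right, this step is a 1,3-dipolar cycloaddition of a nitrile sulfide to a nitrile.

Look at the two partners. In the first reactant, S3 carries the formal negative charge and N4 the formal positive charge, and C8 at the far end bears the hydrogen. In the second, C7 is bonded to a benzene ring, which holds a trifluoromethoxy group at the para position. S3 has to reach C7 and C8 has to reach N5, so the chain of S3, N4 and C8 closes onto the nitrile. Going round the new ring in the product, the atoms run C7, S3, N4, C8, N5 and back to C7. The product has a five-membered ring that carries the aryl group.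

The saddle point and the minima on both sides were optimised at B3LYP-D3(BJ)/def2-SVP, and every other level named below is a single point on those geometries. Two things are open for anyone planning this ring closure. How high is the barrier, and how far does that number differ from level to level? And what is the reaction energy at each of these levels?

Unless something else is named, an energy here is an electronic energy at B3LYP-D3(BJ)/def2-SVP in the gas phase, and a barrier is counted from the separated molecules. For the saddle point of this ring closure, the calculation finds a barrier in electronic energy above the separated molecules at B3LYP-D3(BJ)/def2-SVP in the gas phase that comes to 4.5 kcal/mol.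

Now the same structures at the other levels. The first single point, on the basis set of the geometry, brings a barrier in electronic energy above the separated molecules at B3LYP/def2-SVP//B3LYP-D3(BJ)/def2-SVP in the gas phase that comes to 10.1 kcal/mol. The second, on another basis set, yields a barrier in electronic energy above the separated molecules at B3LYP-D3(BJ)/6-31G(d)//B3LYP-D3(BJ)/def2-SVP in the gas phase that comes to 4.7 kcal/mol. The third single point, with a different functional, gives a barrier in electronic energy above the separated molecules at M06-2X/6-31G(d)//B3LYP-D3(BJ)/def2-SVP in the gas phase that comes to 8.5 kcal/mol. The fourth stays with that functional on another basis set and shows a barrier in electronic energy above the separated molecules at M06-2X/def2-TZVP//B3LYP-D3(BJ)/def2-SVP in the gas phase that comes to 9.9 kcal/mol. The fifth, with a different functional again, comes out with a barrier in electronic energy above the separated molecules at ωB97X-D/6-311+G(d,p)//B3LYP-D3(BJ)/def2-SVP in the gas phase that comes to 10.0 kcal/mol.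

Now the finished ring against the starting pair. The geometry's own level has a reaction energy of -56.9 kcal/mol in electronic energy between the separate, relaxed molecules of the two sides at B3LYP-D3(BJ)/def2-SVP in the gas phase. The first single point has a reaction energy of -50.9 kcal/mol in electronic energy between the separate, relaxed molecules of the two sides at B3LYP/def2-SVP//B3LYP-D3(BJ)/def2-SVP in the gas phase. The second has a reaction energy of -56.9 kcal/mol in electronic energy between the separate, relaxed molecules of the two sides at B3LYP-D3(BJ)/6-31G(d)//B3LYP-D3(BJ)/def2-SVP in the gas phase. The third has a reaction energy of -58.0 kcal/mol in electronic energy between the separate, relaxed molecules of the two sides at M06-2X/6-31G(d)//B3LYP-D3(BJ)/def2-SVP in the gas phase. The fourth has a reaction energy of -56.3 kcal/mol in electronic energy between the separate, relaxed molecules of the two sides at M06-2X/def2-TZVP//B3LYP-D3(BJ)/def2-SVP in the gas phase. The fifth has a reaction energy of -57.0 kcal/mol in electronic energy between the separate, relaxed molecules of the two sides at ωB97X-D/6-311+G(d,p)//B3LYP-D3(BJ)/def2-SVP in the gas phase.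

Back to the barrier: how far does each single point stand from the geometry's own level? Take them in the same order. First, set against B3LYP-D3(BJ)/def2-SVP, B3LYP/def2-SVP//B3LYP-D3(BJ)/def2-SVP raises the barrier, counted from the separated molecules, by 5.6 kcal/mol, both in electronic energy in the gas phase. Second, set against B3LYP-D3(BJ)/def2-SVP, B3LYP-D3(BJ)/6-31G(d)//B3LYP-D3(BJ)/def2-SVP moves the barrier, counted from the separated molecules, by 0.2 kcal/mol, which counts as about the same, both in electronic energy in the gas phase. Third, set against B3LYP-D3(BJ)/def2-SVP, M06-2X/6-31G(d)//B3LYP-D3(BJ)/def2-SVP raises the barrier, counted from the separated molecules, by 4.0 kcal/mol, both in electronic energy in the gas phase. Fourth, set against B3LYP-D3(BJ)/def2-SVP, M06-2X/def2-TZVP//B3LYP-D3(BJ)/def2-SVP raises the barrier, counted from the separated molecules, by 5.4 kcal/mol, both in electronic energy in the gas phase. Fifth, set against B3LYP-D3(BJ)/def2-SVP, ωB97X-D/6-311+G(d,p)//B3LYP-D3(BJ)/def2-SVP raises the barrier, counted from the separated molecules, by 5.5 kcal/mol, both in electronic energy in the gas phase.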